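Notes to self on `Br[C:5]([CH:3]=[CH2:8])=[CH2:4].COC(=O)[C:6](F)=[CH2:2]>>COC(=O)[C@:6]1(F)[CH2:8][CH:3]=[C:5](Br)[CH2:4][CH2:2]1`. Start with what sits on the reacting atoms. The diene `Br[C:5]([CH:3]=[CH2:8])=[CH2:4]` carries bromine on C5, one of its two inner carbons; the other inner carbon, C3, has only a hydrogen, and both ends, C8 and C4, are plain methylene groups. The alkene partner `COC(=O)[C:6](F)=[CH2:2]` has everything on one carbon: C6 bears both the fluorine and the methyl ester group, while C2 is an unsubstituted methylene end.

Reading across to the product `COC(=O)[C@:6]1(F)[CH2:8][CH:3]=[C:5](Br)[CH2:4][CH2:2]1`, two bonds form. C8-C6 is a new bond that joins the methylene end next to C3 to the carbon with fluorine and ester. C4-C2 is a new bond that links the methylene end next to the bromine-bearing C5 to the bare end of the alkene. Inside the diene, C8-C3 drops to a single bond and C5-C4 drops to a single bond, while C3-C5 rises to a double bond. In the alkene, C6-C2 drops to a single bond. The product is a cyclohexene in which C6 has become a stereocentre with four different neighbours, and the bromine stands on the remaining double bond.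

At the saddle point the reacting atoms form a ring of six atoms, with the diene s-cis and the approach endo. The saddle point and the minima on both sides were optimised at B3LYP-D3(BJ)/def2-SVP; every other level named below is a single point on those geometries.

What I want to keep for later: how high is the barrier at the geometry's own level, and how far does the number differ at each of the other levels? What does each level give for the reaction energy?

Convention before any number: energies are given in electronic energy at B3LYP-D3(BJ)/def2-SVP in the gas phase, unless something else is named, and a barrier is counted from the separated molecules. For the geometry's own level the calculation gives a 10.9 kcal/mol barrier in electronic energy above the separated molecules at B3LYP-D3(BJ)/def2-SVP in the gas phase. The product side comes with a reaction energy of -49.1 kcal/mol in electronic energy between the separate, relaxed molecules of the two sides at B3LYP-D3(BJ)/def2-SVP in the gas phase.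

Next, the same functional name with the other basis set. Here I note a 10.5 kcal/mol barrier in electronic energy above the separated molecules at B3LYP-D3(BJ)/6-31G(d)//B3LYP-D3(BJ)/def2-SVP in the gas phase. Against the starting level, in electronic energy in the gas phase, the change from B3LYP-D3(BJ)/def2-SVP to B3LYP-D3(BJ)/6-31G(d)//B3LYP-D3(BJ)/def2-SVP moves the barrier, counted from the separated molecules, by 0.4 kcal/mol, which counts as about the same. The single points on the same geometries yield a reaction energy of -49.4 kcal/mol in electronic energy between the separate, relaxed molecules of the two sides at B3LYP-D3(BJ)/6-31G(d)//B3LYP-D3(BJ)/def2-SVP in the gas phase.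

Then the next level by name. This one has a 14.0 kcal/mol barrier in electronic energy above the separated molecules at M06-2X/6-31G(d)//B3LYP-D3(BJ)/def2-SVP in the gas phase. As for the shift, in electronic energy in the gas phase, the change from B3LYP-D3(BJ)/def2-SVP to M06-2X/6-31G(d)//B3LYP-D3(BJ)/def2-SVP raises the barrier, counted from the separated molecules, by 3.1 kcal/mol. Alongside it stands a reaction energy of -54.9 kcal/mol in electronic energy between the separate, relaxed molecules of the two sides at M06-2X/6-31G(d)//B3LYP-D3(BJ)/def2-SVP in the gas phase.

The remaining level comes with the triple-zeta basis set. Its reaction energy entry is a reaction energy of -50.6 kcal/mol in electronic energy between the separate, relaxed molecules of the two sides at ωB97M-V/def2-TZVP//B3LYP-D3(BJ)/def2-SVP in the gas phase. On the same geometries this level has an 18.5 kcal/mol barrier in electronic energy above the separated molecules at ωB97M-V/def2-TZVP//B3LYP-D3(BJ)/def2-SVP in the gas phase. Set beside the geometry's own level, in electronic energy in the gas phase, the change from B3LYP-D3(BJ)/def2-SVP to ωB97M-V/def2-TZVP//B3LYP-D3(BJ)/def2-SVP raises the barrier, counted from the separated molecules, by 7.6 kcal/mol.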